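Start from the bonds in `C[CH:7]([CH:1]=[C:8]=[O:5])[NH:2]O>>C/[CH:7]=[CH:1]/[C:8](=[O:5])[NH:2]O`. N2-C8 forms. N2-C7 breaks. The steps classed with this one are steps that start from one molecule, taken from two public data sets and computed anew; they share one pattern of bonds with it: a carbon-nitrogen bond forms, a carbon-nitrogen bond breaks, a carbon-carbon single bond becomes a double bond and a carbon-carbon double bond becomes a single bond. Of a structure only the changing bonds, and which of them have an atom in common, decide on membership; 9 non-hydrogen atoms is the largest member's size.

The starting material is a ketene with a side chain, and as drawn it has no ring. C8 is the ketene carbon, double-bonded to both O5 and C1. C1 carries one hydrogen and is joined by a single bond to C7. C7 is the carbon that holds the nitrogen: besides C1 and N2 it bears a methyl group and one hydrogen. N2 is a hydroxylamine nitrogen, with one hydrogen and a hydroxyl group on it, and two carbons, C7 and C1, separate it from C8 along the chain. In the step, C8-C1 drops to a single bond and C1-C7 rises to a double bond. The product is a hydroxamic acid: C8 now bears O5, C1 and N2 as an amide carbon, and C1 and C7 each carry one hydrogen across a new trans double bond. At the saddle point, the ring of the reacting atoms holds N2, C8, C1 and C7, four of the five labelled atoms, and O5 lies outside it.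

Measured from the minimum at the reactant end of the path, the two barriers share one level, B3LYP-D3(BJ)/def2-SVP in the gas phase, which also gave geometries and harmonic frequencies; in this class one molecule passes through the saddle point. A barrier with zero-point energy is the electronic barrier plus the change in the energy that vibrations retain at absolute zero. For this step the calculation gives 30.0 kcal/mol in electronic energy and 29.2 kcal/mol with zero-point energy: its correction is -0.8 kcal/mol. In the 165 steps counted for this class the median correction is -1.8 kcal/mol, four in five from -2.9 kcal/mol to -1.1 kcal/mol; this step's correction lies over that range. For a further step of the class: its electronic barrier less 1.8 kcal/mol, margin 1.1 kcal/mol: enough in at least four of five counted steps. 30.0 kcal/mol less 1.8 kcal/mol leaves 28.2 kcal/mol; computed: 29.2 kcal/mol; the gap, 1.0 kcal/mol, lies inside the margin; the margin is the longer of that range's two sides from the median, so a step beyond the end nearer the median can still lie inside it.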